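`COC(OC)[C@H:5]([CH:6]=[CH2:2])[N+:8](C)(C)[O-:1]>>COC(OC)/[CH:5]=[CH:6]\[CH2:2][O:1][N:8](C)C`

`C[N+:8](C)([C@@H:5](c1ccncc1)[CH:6]=[CH2:2])[O-:1]>>C[N:8](C)[O:1][CH2:2]/[CH:6]=[CH:5]\c1ccncc1`

The two reactions drawn here belong to one class: read from left to right, each is a [2,3]-Meisenheimer rearrangement of an allylic amine oxide.

The single change between the two structures is the group on C5: in the dimethoxymethyl member it is a carbon bearing one hydrogen and two methoxy groups, and in the 4-pyridyl member it is a pyridine ring attached through the carbon opposite its ring nitrogen. Each reactant is a tertiary amine oxide. N8 carries a formal positive charge and two methyl groups, O1 is bonded to N8 and carries a formal negative charge, and the third carbon on N8 is C5, a stereocentre. C5 also bears a vinyl unit, in which C6 is double-bonded to the terminal methylene carbon C2. In both members the C2-O1 bond forms and the C5-N8 bond breaks. The C2-C6 bond drops to a single bond, and the C6-C5 bond rises to a double bond. The varied group therefore sits directly on a reacting atom, C5, which loses its bond to nitrogen and becomes one end of the new alkene. Each product is a neutral open-chain hydroxylamine ether: O1 links N8, with its two methyl groups, to the methylene carbon C2, and the alkene is drawn with the Z geometry.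

Each structure is optimised at B3LYP-D3(BJ)/def2-SVP, and the harmonic frequencies are computed on it at the same level; gaps of 1.0 kcal/mol or less are left uncalled; the level and the medium stay the same throughout: B3LYP-D3(BJ)/def2-SVP, in the gas phase; the two barriers have the same kind of zero: the reactant at its lowest located minimum; a free energy here means 298.15 K and an ideal gas at 1 atm for every molecule.

The barriers in electronic energy are 15.8 kcal/mol for the dimethoxymethyl member and 10.5 kcal/mol for the 4-pyridyl member; the 4-pyridyl member's is the lower by 5.3 kcal/mol.

For the dimethoxymethyl member the barrier in free energy is 14.7 kcal/mol, for the 4-pyridyl member it is 10.3 kcal/mol, a gap of 4.4 kcal/mol with the 4-pyridyl member as the lower.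

Going from electronic energy to free energy, the barrier of the dimethoxymethyl member moves by -1.1 kcal/mol, that of the 4-pyridyl member by -0.2 kcal/mol; taken as the 4-pyridyl member's barrier less the dimethoxymethyl member's, the gap is -5.3 kcal/mol in electronic energy and -4.4 kcal/mol in free energy, a move of 0.9 kcal/mol.

Across 68 counted pairs of 48 reactions in this class, a barrier's move has a median size of 1.1 kcal/mol, a gap's move one of 0.6 kcal/mol, and eight of ten gaps move by no more than 1.1 kcal/mol; where the gap is called in electronic energy, in 37 pairs, the order holds in free energy in 30, turns in none and is too close to call in 7; this pair is among those counted.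

Turning to a further pair of the class, the gap in electronic energy stands for the gap in free energy, give or take 1.1 kcal/mol in eight cases of ten; the barriers themselves move somewhat further: 1.1 kcal/mol in the median against 0.6 kcal/mol, less than twice as far; these numbers leave aside how near the harmonic treatment comes to the truth.

Worked on this pair: a move of 0.9 kcal/mol, within the allowance of 1.1 kcal/mol; the pair's order holds: the 4-pyridyl member has the lower barrier in electronic energy and in free energy.

How often such an estimate holds was counted on some computed cases of the class; for further cases it may hold less often.

Outside that comparison, on the same geometries, the more reliable ωB97M-V/def2-TZVP gives electronic barriers of 26.9 kcal/mol for the dimethoxymethyl member and 21.9 kcal/mol for the 4-pyridyl member.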